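I read the drawn step: `S(c1nncnc1-c1ccccc1Cl)CC(N(C[CH:6]=[CH2:7])c1c(cc(C)c[c:5]1)Br)=O>>n1c(c(SCC(=O)N2C[C@@H:6]([CH2:7])[c:5]3c2c(Br)cc(c3)C)nnc1)-c1c(Cl)cccc1`. I begin at C5. It is a ring carbon of the arene, and it carries the radical. One neighbour of C5 is the ring carbon that bears the nitrogen. The next ring carbon around holds bromine. The nitrogen carries two groups. One is an acyl group, its carbonyl carbon joined to a methylene and then to sulfur. The other is an allyl group. C6 is the inner alkene carbon of that allyl group, tied through a methylene to the nitrogen. C7 is its terminal methylene carbon.

In kind, the step is a closure of a five-membered ring by an aryl radical at an allyl group.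

Now the bonds. C6-C5 forms. C7-C6 becomes a single bond. In the product, C7 carries the radical.

Two questions come next. How long is C6-C5 at the transition state? How far has C7-C6 stretched there? I take them in turn. The transition state has a C6-C5 distance of 2.28 Å in the transition structure. Beside it I put C6-C5 measuring 1.52 Å at the path's end. I turn to the other bond and line up its three pictures: C7-C6 measuring 1.33 Å at the start of the path, C7-C6 measuring 1.35 Å at the saddle point, C7-C6 measuring 1.48 Å at the path's product end.

Now the energy. I note that energies are gas-phase electronic energy, counted from the minimum at the start of the path. OrbMol v2 (a neural network potential) gave both geometries and energies. How high is the climb? The computation finds a 3.3 kcal/mol barrier. And where does the step stop? I arrive at a reaction energy that comes to -33.2 kcal/mol between the minima at either end. The barrier rests on one initial conformer. The potential imitates ωB97M-V with def2-TZVPD.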